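The bonds to be made and broken carry their atom labels in the reaction as drawn: `C1CC1[C:6]#[N+:2][O-:9].CS[CH:1]=[CH2:7]>>CS[C@H:1]1[C:6](C2CC2)=[N:2][O:9][CH2:7]1`. The step drawn here, read from left to right, is a 1,3-dipolar cycloaddition of a nitrile oxide to an alkene. Two bonds form, C6-C1 and O9-C7. On the left stand two molecules. One of them, `[O-:9][N+:2]#[C:6]C1CC1`, is cyclopropyl nitrile oxide, in which C6 is triply bonded to N2 and N2 is bonded to O9, with a formal positive charge on N2 and a formal negative charge on O9. The other, `[CH2:7]=[CH:1]SC`, is methyl vinyl sulfide, whose double bond joins C1, the carbon bearing sulfur, to C7, a methylene end. On the right stands one molecule, `CS[C@@H:1]1[CH2:7][O:9][N:2]=[C:6]1C1CC1`, an isoxazoline: a five-membered ring of C1, C6, N2, O9 and C7, drawn with no formal charges. The new bond C6-C1 joins the nitrile oxide carbon to the sulfur-bearing carbon, and the new bond O9-C7 joins the oxygen to the methylene end. C6-N2 drops to a double bond, and C1-C7 drops to a single bond. Each of these two pairs of atoms remains bonded, and the drawing shows no bond broken outright. The cyclopropyl group stands on C6 and the methylthio group on C1. C1 is a stereocentre in the product, drawn as one configuration. A reaction energy here is the product side's energy less the reactant side's, taken between the separate, relaxed molecules of the two sides; energies, geometries and harmonic frequencies alike come from B3LYP-D3(BJ)/def2-SVP, gas phase; the class is one in which two molecules become one. For this step the calculation gives a reaction energy of -42.7 kcal/mol in electronic energy and of -38.6 kcal/mol with zero-point energy: its correction is +4.1 kcal/mol. Zero-point energy is what vibrations hold even at absolute zero; two molecules end as one, so free motion has turned into further vibrations, and the product side holds more zero-point energy. Taking every class together, over 22,029 computed steps in which two molecules become one, none larger than 28 non-hydrogen atoms, the middle one of the corrections is +4.5 kcal/mol; four in five stay between +3.4 kcal/mol and +5.6 kcal/mol; for a step whose class is not counted, that gives: electronic reaction energy plus 4.5 kcal/mol, margin 1.1 kcal/mol. That count is mostly of cycloadditions, though, and a whole class of any kind can lie outside its margin. Within the class, over 1,539 counted steps, the correction has its median at +3.8 kcal/mol; +3.0 kcal/mol to +4.6 kcal/mol holds four of five; this step lies inside that range. The finer rule puts the reaction energy with zero-point energy of a further step of the class at its electronic reaction energy plus 3.8 kcal/mol, margin 0.8 kcal/mol, as far as that range reaches from the median; such a margin covers the correction alone and says nothing of how accurate either reaction energy is. On this step the coarser rule gives -38.2 kcal/mol against -38.6 kcal/mol computed: 0.4 kcal/mol apart, inside the coarser rule's margin of 1.1 kcal/mol. With the class known, -42.7 kcal/mol plus 3.8 kcal/mol comes to -38.9 kcal/mol, which leaves 0.3 kcal/mol to the computed -38.6 kcal/mol, inside the class's margin of 0.8 kcal/mol; of the two the class's rule lands nearer.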